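`C[Si:1](C)(C)[N:4](C1CC1)[CH:7]=[O:3]>>C[Si:1](C)(C)[O:3]/[CH:7]=[N:4]/C1CC1`

`C[Si:1](C)(C)[N:4](c1ccc(C#N)cc1)[CH:7]=[O:3]>>C[Si:1](C)(C)[O:3]/[CH:7]=[N:4]/c1ccc(C#N)cc1`

Each of the two reactions drawn here, read from left to right, is a 1,3-shift of a silyl group from nitrogen to oxygen.

The working end is identical in the cyclopropyl member and the 4-cyanophenyl member: a formamide whose nitrogen, N4, carries a trimethylsilyl group through Si1 and a formyl group made up of C7 and O3, with one hydrogen on C7. Silicon sits on nitrogen, and the carbonyl sits right beside it on that same nitrogen.

In both reactions, the Si1-O3 bond forms and the Si1-N4 bond breaks. N4-C7 rises to a double bond, and C7-O3 drops to a single bond.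

The one thing changed is the remaining group on N4. In the cyclopropyl member it is a three-membered carbon ring, joined to N4 through one ring carbon. In the 4-cyanophenyl member it is a benzene ring, also joined to N4 through one ring carbon, with a cyano group on the ring carbon opposite. Each group sits directly on a reacting atom, and its own bond to N4 stays intact from start to finish. The cyano group stands further off, at the outer end of the ring.

Each product has the trimethylsilyl group on O3. C7 keeps its hydrogen and is joined to O3 by a single bond and to N4 by a double bond, and N4 still carries the group of its member.

Both kinds of energy rest on the geometries computed at B3LYP-D3(BJ)/def2-SVP, and the harmonic frequencies are computed there too; the level and the medium stay the same throughout: B3LYP-D3(BJ)/def2-SVP, in the gas phase; gaps of 1.0 kcal/mol or less are left uncalled; either member's barrier starts from the reactant at its lowest located minimum; a free energy here means 298.15 K and an ideal gas at 1 atm for every molecule.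

In electronic energy the barrier is 21.6 kcal/mol for the cyclopropyl member and 19.6 kcal/mol for the 4-cyanophenyl member: the 4-cyanophenyl member has the lower barrier, by 2.0 kcal/mol.

The cyclopropyl member comes to a barrier of 21.3 kcal/mol in free energy, the 4-cyanophenyl member to one of 19.8 kcal/mol: the 4-cyanophenyl member has the lower barrier, by 1.5 kcal/mol.

The barriers move by -0.3 kcal/mol for the cyclopropyl member and by +0.2 kcal/mol for the 4-cyanophenyl member between electronic energy and free energy; with its sign, as the 4-cyanophenyl member's barrier less the cyclopropyl member's, the gap reads -2.0 kcal/mol and then -1.5 kcal/mol: a move of 0.5 kcal/mol.

Taking the counted pairs of the class together, 236 pairs of 163 reactions, a gap moves by 0.5 kcal/mol in the median where a barrier moves by 0.6 kcal/mol (sizes alone), and by 1.2 kcal/mol or less in eight pairs of ten; the order that is called in electronic energy, in 158 pairs, stands in free energy in 127, is turned round in 2 and is too close to call in 29; this pair is one of those counted.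

For a further pair of this class, the gap in electronic energy stands for the gap in free energy, give or take 1.2 kcal/mol in eight cases of ten; a single barrier moves further, though by less than twice as much: 0.6 kcal/mol in the median against 0.5 kcal/mol; none of these numbers says how accurate the harmonic treatment is.

Worked on this pair: a move of 0.5 kcal/mol, within the allowance of 1.2 kcal/mol; and the order stands: the lower barrier is the 4-cyanophenyl member's in electronic energy and in free energy.

How often such an estimate holds was counted on some computed cases of the class; for further cases it may hold less often.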